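I start with what the forecaster could see: the structures, the bonds that change, the level and the medium. It could see no number of the calculation. The step as drawn is `CCCC[S:7]CC.FC(F)(F)[C:3](=[O:5])[O:1][OH:8]>>CCCC[S@:7](CC)=[O:8].FC(F)(F)[C:3]([OH:5])=[O:1]`. As drawn, from left to right, this step is an oxidation of a sulfide or thiophene at sulfur by a peracid. The barrier is computed for the neutral sulfide and the neutral peracid in the gas phase, so it gives no rate, and this step alone does not show how a sulfide compares with its sulfoxide. Partner A is `CCCC[S:7]CC`, which bears S7, and partner B is `[O:5]=[C:3]([O:1][OH:8])C(F)(F)F`, which bears O1, C3, H8, O5 and O8.

I read the drawing next. S7 carries a butyl chain and an ethyl group. O8 carries H8 and is bonded to O1. O1 is bonded to C3, and C3 also bears the carbonyl oxygen O5 and the trifluoromethyl group. Two bonds form and two break. S7-O8 forms and H8-O5 forms. O8-H8 breaks and O8-O1 breaks.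

The forecaster reasoned that the two alkyl chains would make the lone pair on S7 a strong nucleophile. It reasoned that the trifluoromethyl group would make O8 unusually electrophilic. It thought the same group would weaken O8-O1. The forecaster concluded that such a pair would face a low intrinsic barrier. It expected the free-energy cost to come mainly from bringing the two molecules together. The forecaster expected an early transition state. It pictured a stretched O8-O1 and a long S7-O8. H8 should still stay on O8 while reaching toward O5. The forecaster guessed one value for O8-O1 and one for H8-O5, and it guessed a barrier from the separated molecules.

I turn to the calculation and start with the height. Unless something else is named, an energy here is a free energy (harmonic, 1 atm) at ωB97M-V/def2-TZVP on geometries from B3LYP-D3(BJ)/def2-SVP in the gas phase and a barrier is counted from the separated molecules. How high is the saddle point? The barrier in free energy (harmonic, 1 atm) above the separated molecules in the gas phase, always with the saddle point and the minima on both sides as optimised at B3LYP-D3(BJ)/def2-SVP, comes to 7.4 kcal/mol at B3LYP-D3(BJ)/def2-SVP, 17.5 kcal/mol at M06-2X/6-311+G(d,p), 11.5 kcal/mol at PBE0-D3(BJ)/def2-SVP, 16.5 kcal/mol at ωB97X-D/def2-SVP and 18.3 kcal/mol at ωB97M-V/def2-TZVP. The blind forecast of 19.0 kcal/mol for the barrier in free energy (harmonic, 1 atm) above the separated molecules at ωB97M-V/def2-TZVP//B3LYP-D3(BJ)/def2-SVP in the gas phase proved 0.7 kcal/mol too high, which counts as a hit.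

And the step as a whole? The calculation gives a reaction energy of -46.4 kcal/mol in free energy (harmonic, 1 atm) between the separate, relaxed molecules of the two sides at ωB97M-V/def2-TZVP//B3LYP-D3(BJ)/def2-SVP in the gas phase.

Where does the cost of reaching the saddle point lie? I look at each partner in turn. The electronic distortion energy of partner B at B3LYP-D3(BJ)/def2-SVP in the gas phase, 13.2 kcal/mol, is larger than that of partner A, 1.9 kcal/mol. Against that distortion I set an electronic interaction energy of -20.3 kcal/mol between the two distorted partners at the transition state at B3LYP-D3(BJ)/def2-SVP in the gas phase.

Which way do the electrons go? I compare the two orbital pairings. The gap from the HOMO of partner B to the LUMO of partner A at B3LYP-D3(BJ)/def2-SVP, 9.8 eV, is larger than the gap from the HOMO of partner A to the LUMO of partner B at B3LYP-D3(BJ)/def2-SVP, 4.2 eV. Now I need charges. Bond orders are Wiberg bond orders in the IAO basis and charges are IAO charges, at B3LYP-D3(BJ)/def2-SVP. Partner A has given up 0.30 e of charge at the transition state, and partner B has taken up 0.30 e of charge at the transition state. At O1 I find -0.14 e on O1 at the reactant end of the path and -0.26 e on O1 at the transition state.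

Now the geometry of the saddle point. I take the peroxide link. It has O8-O1 measuring 1.43 Å at the reactant end of the path and O8-O1 measuring 1.69 Å at the transition state. The forecast of 1.85 Å for O8-O1 proved 0.16 Å too long.

Then the proton. Its old bond shows O8-H8 measuring 1.00 Å at the reactant end of the path and O8-H8 measuring 0.99 Å at the transition state. Its target gives H8-O5 measuring 1.88 Å. The forecast of 1.75 Å for H8-O5 proved 0.13 Å too short.

The sulfur side is still open. Here I find S7-O8 measuring 2.37 Å and S7-O8 measuring 1.54 Å at the product end of the path.

How far has each bond come? Along the path the bonds change in one stage. The bond orders at the saddle point include an S7-O8 bond order of 0.30 at the transition state and an O8-O1 bond order of 0.65. Take the new sulfur bond: S7-O8 has covered 24% of the way to its product bond order. The peroxide link is next: O8-O1 has covered 33% of the way to its product bond order. I check the proton's landing: H8-O5 has covered 7% of the way to its product bond order. On the sequence of these two, along the path H8-O5 lags behind O8-O1. On average the four forming and breaking bonds stand at 14% of their change in bond order at the transition state. The blind forecast that the transition state would be early holds: this is an early transition state.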